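In the reactant `[H]/N=[C:2](\[O:5]N)[NH:8][CH:9]=C`, C2 is the centre and carries three groups: an imino group, joined by a double bond through an unlabelled nitrogen; O5, which carries an amino group; and N8, which carries one hydrogen. C9 is the next atom along from N8. It bears one hydrogen and a double bond to a terminal methylene, so N8 holds a vinyl group. Every species is neutral as drawn.

What does the step connect? The reaction as drawn is `[H]/N=[C:2](\[O:5]N)[NH:8][CH:9]=C>>N=[C:2]=[NH:8].C=[CH:9][O:5]N`: one molecule gives two.

What is called its class here: steps of two public data sets, computed anew, whose bonds form, break and change in order between the same elements and in the same pattern as this one's.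

Which bonds change between the labelled atoms? Two bonds break, C2-O5 and N8-C9. One bond forms, C9-O5. N8-C2 rises to a double bond. The vinyl group therefore passes from N8 to O5, and O5 parts from C2.

What stays as it is at these atoms? The amino group stays on O5, with its oxygen-nitrogen bond untouched. The imino group stays on C2, and the hydrogen on N8 stays there. The carbon-carbon double bond at C9 also stays as drawn, and so does the hydrogen on C9.

What shape do the reacting atoms take? The reactant holds them as an open chain, O5, C2, N8, C9, and the new bond C9-O5 joins its two ends. At the saddle point, these four reacting atoms form a ring of four atoms.

What is new in the products? One is carbodiimide `N=[C:2]=[NH:8]`, in which C2 bears two double bonds to nitrogen. The other is `C=[CH:9][O:5]N`, in which O5 joins the vinyl group to the amino group.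

Barriers from the minimum at the reactant end of the path, in electronic energy, in the gas phase, on geometries optimised at B3LYP-D3(BJ)/def2-SVP.

At M06-2X/def2-TZVP this step's barrier is 85.6 kcal/mol, at ωB97M-V/def2-TZVP 84.0 kcal/mol: a move by -1.6 kcal/mol. In its class, 143 steps computed alike, the same change comes to -3.2 kcal/mol in the median and to between -3.8 kcal/mol and -2.0 kcal/mol in eight of ten: this step lies over the upper end of that span. In eight of ten or more of these steps the class's median, added to the barrier at M06-2X/def2-TZVP, gave the barrier at ωB97M-V/def2-TZVP to within 1.2 kcal/mol: on a next step of the class computed alike allow for that much. This step's own sum, 82.4 kcal/mol, misses its barrier at ωB97M-V/def2-TZVP by 1.6 kcal/mol: more than the allowance; with nothing added the two barriers lie 1.6 kcal/mol apart; this step is one of the 143 steps counted.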